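`N#Cc1ccc(C[N+:7]([B-:8](F)(F)[CH2:5][CH:9]=[CH2:1])=[CH2:4])cc1`

C1-C4 has to be made and C5-B8 has to be broken, and you can read both off the reaction as drawn: `N#Cc1ccc(C[N+:7]([B-:8](F)(F)[CH2:5][CH:9]=[CH2:1])=[CH2:4])cc1>>N#Cc1ccc(C[N:7]([B:8](F)F)[CH2:4][CH2:1][CH:9]=[CH2:5])cc1`. The step drawn here, read from left to right, is a transfer of the allyl group from boron to the imine carbon within the adduct of an allylborane with an imine, over a ring of six, giving an aminoborane.

What do you have on the left? One molecule, neutral overall, with a formal minus on B8 and a formal plus on N7. N7 and C4 are joined by a double bond, so C4 is the imine carbon, and it is a terminal methylene. The allyl group is bound to B8 through C5, and its double bond lies between C9 and C1, with C1 as its terminal methylene. What else sits at the reacting atoms? You find two fluorines on B8, and on N7 a benzyl group with a cyano group para on its ring.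

And on the right? You have one molecule again, an aminoborane with no formal charge on B8 or N7. Now take the changes one by one. C1-C4 forms, joining the two methylene carbons. C5-B8 breaks. C1-C9 drops to a single bond, C9-C5 rises to a double bond, and N7-C4 drops to a single bond. Where does the allyl group end up? Its three carbons now hang from C4 as C1, C9 and C5 in turn, and C5 is the new terminal methylene. Which atoms make up the ring? Count C1, C9, C5, B8, N7 and C4, six in all, and at the transition state they lie as a chair.

Geometries, harmonic frequencies and energies are all computed at B3LYP-D3(BJ)/def2-SVP in the gas phase; a reaction energy here is the product side's energy less the reactant side's, taken between the reactant and the product, each at its lowest located minimum; the class is one in which one molecule becomes another. This step's reaction energy is -25.1 kcal/mol in electronic energy and -23.4 kcal/mol with zero-point energy: a correction of +1.7 kcal/mol. Zero-point energy is what vibrations hold even at absolute zero; no molecule is gained or lost here, so the correction reflects stiffer or softer vibrations, not more or fewer of them. For the 14,077 computed steps of whatever class in which one molecule becomes another, the largest with 26 non-hydrogen atoms, the correction has a median of 0.0 kcal/mol, and four in five lie between -0.9 kcal/mol and +1.8 kcal/mol; a step of an unknown class can go by its electronic reaction energy alone, give or take 1.8 kcal/mol. Counting this class alone, 42 steps give a median correction of +1.8 kcal/mol, four in five between +1.4 kcal/mol and +2.2 kcal/mol; this step lies inside that range. To estimate the reaction energy with zero-point energy of a further step of this class, add 1.8 kcal/mol to its electronic reaction energy and allow 0.4 kcal/mol (how far that range reaches from its median); both margins are on the correction between the two kinds of energy, neither on the level's own error. Here the rule by the count of molecules leaves -25.1 kcal/mol as it stands, and the calculation gives -23.4 kcal/mol: a gap of 1.7 kcal/mol, inside that rule's margin of 1.8 kcal/mol. With the class known, -25.1 kcal/mol plus 1.8 kcal/mol comes to -23.3 kcal/mol, which leaves 0.1 kcal/mol to the computed -23.4 kcal/mol, inside the class's margin of 0.4 kcal/mol; of the two the class's rule lands nearer.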